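`CC(C)[C:3]1=[CH:5][CH2:6][N:4]=[N:7][C@@H:9]1C>>CC(C)/[C:3]([CH:5]=[CH2:6])=[CH:9]\C.[N:4]#[N:7]`

`COC[C:3]1=[CH:5][CH2:6][N:4]=[N:7][C@H:9]1C>>COC/[C:3]([CH:5]=[CH2:6])=[CH:9]\C.[N:4]#[N:7]`

The pair shown is made of two reactions of a single class: from left to right as drawn, a retro-Diels-Alder loss of dinitrogen from a 3,6-dihydropyridazine to a diene each time.

One group differs between the two drawings: the isopropyl member carries an isopropyl group where the methoxymethyl member carries a methoxymethyl group. Left-hand side, each time: one molecule, a six-membered ring of four carbons and two adjacent nitrogens. Right-hand side, each time: two molecules, an open-chain diene and dinitrogen. The bond changes are the same in both reactions, so I only need to write them down once. C6-N4 breaks and C9-N7 breaks, which opens the ring and leaves the two nitrogens joined only to each other. N7-N4 rises to a triple bond. C5-C3 drops to a single bond. C6-C5 rises to a double bond, and C3-C9 rises to a double bond. Now the changed group. On the left-hand side it hangs on C3, a ring carbon. On the right-hand side it hangs on C3 too, now the inner diene carbon, singly bonded to C5 and doubly bonded to C9. That puts it directly on an atom whose bonds change, and C3 is also the neighbour of C9, one end of a bond that breaks.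

Either member's reaction energy is a difference between the separate, relaxed molecules of the two sides: right-hand side less left-hand side; the structures of reactants and products were optimised once, in the gas phase, and both media use them; a difference of 1.0 kcal/mol or less is too close to call; above that, the lower reaction energy is the more negative or less positive one; neither the kind of energy nor the level changes: each number is an electronic reaction energy at B3LYP-D3(BJ)/def2-SVP.

In the gas phase the reaction energy of the isopropyl member is -28.1 kcal/mol and that of the methoxymethyl member -30.1 kcal/mol; the two differ by 2.0 kcal/mol, with the methoxymethyl member the lower.

In a conductor-like polarizable continuum model of toluene, -26.2 kcal/mol is computed as the reaction energy of the isopropyl member, -28.4 kcal/mol as that of the methoxymethyl member; the two differ by 2.2 kcal/mol, with the methoxymethyl member the lower.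

Subtracting the isopropyl member's reaction energy from the methoxymethyl member's gives the energy of a formal exchange: the methoxymethyl member's reaction forwards, the isopropyl member's backwards.

Putting the conductor-like model of toluene in place of the gas phase shifts the isopropyl member's reaction energy by +1.9 kcal/mol and the methoxymethyl member's by +1.7 kcal/mol; the difference between the two changes by 0.2 kcal/mol, from -2.0 kcal/mol to -2.2 kcal/mol.

From 253 reactions of this class 315 pairs were formed and counted: by size, reaction energies shift by 1.7 kcal/mol in the median and differences change by 0.2 kcal/mol; eight in ten differences change by no more than 0.4 kcal/mol; of 240 pairs with a lower member in the gas phase, that member is still the lower in the conductor-like model of toluene in 233, the other one in none, and the call is too close in 7; this pair was itself counted.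

If a further pair from the class is to be judged, carry the difference in the gas phase over unchanged; eight times out of ten the difference in the conductor-like model of toluene lies within 0.4 kcal/mol of that; in 233 of the 240 ranked pairs the lower member stays the same; for a single reaction energy the median shift is 1.7 kcal/mol, two times the difference's 0.2 kcal/mol or more; the accuracy of the continuum model is not what these counts test.

In this pair the difference changes by 0.2 kcal/mol, within the rule's 0.4 kcal/mol; the methoxymethyl member stays the lower member, in the gas phase and in the conductor-like model of toluene.

How often such an estimate holds was counted on some computed cases of the class; for further cases it may hold less often.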